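On seeing the two structures, the forecaster thought of a carbon shifting from one end of a three-atom unit to the other. Let us put them on the board: `C=[C:3]1C[CH:9]=[C:5](O)[N:7]1N` on the left, `C=[C:3]1C[CH:9]1/[C:5](O)=[N:7]/N` on the right. The reactant is a five-membered ring in which N7 is bonded to both C3 and C5, and C5 carries the hydroxy group. C3 carries the exocyclic methylene group, and N7 carries the amino group. On going to the product, N7-C3 breaks and C3-C9 forms, while C5-C9 drops to a single bond and C5-N7 rises to a double bond. What remains is a three-membered ring that still has its exocyclic methylene group, with the carbon-nitrogen double bond now outside the ring, on C9.

The forecaster reasoned that a shift of this kind would have no easy closed-shell route. It pictured a geometry in which the old bond to nitrogen would be largely gone while the new carbon-carbon bond would still be poorly made. The forecaster mistakenly thought the methylene group on the migrating carbon should help by spreading whatever radical or cationic character develops there, though a radical or cation at C3 would be vinylic and not conjugated with the exocyclic double bond. It thought the hydroxy and amino groups should support the other fragment as the imine emerges. Even with the help it assumed, the forecaster expected a costly climb. The forecaster judged that trading a five-membered ring for a three-membered one should cost energy, and that the saddle point should therefore lie late, looking like the product. From that it expected the forming bond to be already fairly close, and it expected the breaking bond to be stretched further than the forming one.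

Now we turn to the calculation, starting with geometry. At the saddle point the reacting atoms form a ring of four atoms: C3, C9, C5 and N7. The optimised structure has C3-C9 at 1.96 Å at the transition state, a bond that ends as C3-C9 at 1.48 Å at the product end of the path. On this distance, the blind forecast of 2.05 Å for C3-C9 at the transition state was 0.09 Å too long, which counts as a hit. The bond to nitrogen starts as N7-C3 at 1.40 Å at the reactant end of the path, and we find N7-C3 at 2.11 Å at the transition state. The forecast of 2.25 Å for N7-C3 was 0.14 Å too long, which counts as a hit.

Next we ask how high the saddle point lies. For the convention, the level is M06-2X/def2-TZVP//B3LYP-D3(BJ)/def2-SVP in the gas phase and the energies are given in electronic energy, unless something else is named; a barrier is counted from the minimum at the reactant end of the path. The climb comes out as a barrier in electronic energy above the minimum at the reactant end of the path at M06-2X/def2-TZVP//B3LYP-D3(BJ)/def2-SVP in the gas phase that comes to 77.9 kcal/mol. As for that height, the blind forecast of 50.0 kcal/mol for the barrier in electronic energy above the minimum at the reactant end of the path at M06-2X/def2-TZVP//B3LYP-D3(BJ)/def2-SVP in the gas phase was 27.9 kcal/mol too low. The step itself has a reaction energy of 20.4 kcal/mol in electronic energy between the minima at the two ends of the path at M06-2X/def2-TZVP//B3LYP-D3(BJ)/def2-SVP in the gas phase.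

What is left is where along the path the saddle point sits. A word on definitions: charges are IAO charges and bond orders are Wiberg bond orders in the IAO basis, at B3LYP-D3(BJ)/def2-SVP. In these terms, C3-C9 has made 50% of its change in bond order at the transition state, and N7-C3 has made 69% of its change in bond order. On average the two forming and breaking bonds stand at 60% of their change in bond order. Concerning the position of the saddle point, the blind forecast that the transition state would be late does not hold: this is a central transition state.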